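`[CH2:9]=[N+:1]=[N-:3].Fc1cc(F)cc(C[C:6]#[CH:5])c1>>Fc1cc(F)cc(C[C:6]2=[CH:5][CH2:9][N:1]=[N:3]2)c1`

`COC(=O)[CH:9]=[N+:1]=[N-:3].Fc1cc(F)cc(C[C:6]#[CH:5])c1>>COC(=O)[C@@H:9]1[N:1]=[N:3][C:6](Cc2cc(F)cc(F)c2)=[CH:5]1`

Each of the two reactions drawn here, read from left to right, is a 1,3-dipolar cycloaddition of a diazo compound to an alkyne.

The single change between the two structures stands on C9: where the hydrogen member has a hydrogen atom, the methoxycarbonyl member has a methoxycarbonyl group. C9 is the carbon end of the diazo unit and one of the atoms that gains a bond. The changed group therefore sits directly on a reacting atom. The hydrogen member starts from diazomethane, in which C9 bears two hydrogens; the methoxycarbonyl member starts from methyl diazoacetate, in which C9 bears one hydrogen and the ester group. In each, C9 is drawn with a double bond to N1, which carries the formal positive charge, and N1 with a double bond to the terminal N3, which carries the formal negative charge. The partner is the same molecule in both members: a terminal alkyne whose C5 bears a hydrogen and whose C6 bears a methylene group, linked in turn to a benzene ring with two fluorine atoms, each meta to that methylene.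

Two bonds form, C9-C5 and N3-C6. C9-N1 drops to a single bond, and C5-C6 drops to a double bond. The products are five-membered rings of C9, N1, N3, C6 and C5, with the fluorinated benzyl group on C6. In the hydrogen member's product C9 is a ring methylene; in the methoxycarbonyl member's product it is a stereocentre bearing one hydrogen and the ester group.

The zero of both barriers is the separated molecules; every barrier below is an electronic energy in the gas phase; which barrier is the lower is said only for gaps over 1.0 kcal/mol; the energies at both levels rest on the geometries optimised at B3LYP-D3(BJ)/def2-SVP.

For the hydrogen member the barrier at B3LYP-D3(BJ)/def2-SVP is 13.3 kcal/mol, for the methoxycarbonyl member it is 12.3 kcal/mol; the gap, 1.0 kcal/mol, is too close to call.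

At B3LYP-D3(BJ)/def2-TZVP the barrier is 15.1 kcal/mol for the hydrogen member and 16.8 kcal/mol for the methoxycarbonyl member: the hydrogen member has the lower barrier, by 1.7 kcal/mol.

Going from B3LYP-D3(BJ)/def2-SVP to B3LYP-D3(BJ)/def2-TZVP, the barrier of the hydrogen member moves by +1.8 kcal/mol, that of the methoxycarbonyl member by +4.5 kcal/mol: the gap (the methoxycarbonyl member's barrier less the hydrogen member's) goes from -1.0 kcal/mol to +1.7 kcal/mol and so moves by 2.7 kcal/mol.

Among 560 counted pairs that 484 reactions of the class form, barriers move by 2.5 kcal/mol in the median, gaps by 0.4 kcal/mol, each taken without its sign; in eight of ten pairs the gap moves by 1.0 kcal/mol at most; of the 403 pairs whose gap is called at B3LYP-D3(BJ)/def2-SVP, the order at B3LYP-D3(BJ)/def2-TZVP is the same in 353, the reverse in 1 and too close to call in 49; this pair is one of those counted.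

Turning to a further pair of the class, the gap at B3LYP-D3(BJ)/def2-SVP stands for the gap at B3LYP-D3(BJ)/def2-TZVP, give or take 1.0 kcal/mol in eight cases of ten; a barrier by itself moves by 2.5 kcal/mol in the median, at least twice as far as a gap (0.4 kcal/mol); these numbers leave aside how near either level comes to the truth.

This pair's own move of the gap, 2.7 kcal/mol, lies beyond the 1.0 kcal/mol that covers eight cases of ten; at B3LYP-D3(BJ)/def2-SVP the two are too close to call; at B3LYP-D3(BJ)/def2-TZVP the hydrogen member has the lower barrier.

How often such an estimate holds was counted on some computed cases of the class; for further cases it may hold less often.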